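The task is to follow this step along its path and to say where its transition state lies and how high it stands. At the reactant end of the path, every bond stands as drawn on the left of `F/[CH:8]=[CH:1]/[CH:2]=[CH:4]/COC[CH:7]=[CH2:5]>>F[C@@H:8]1[CH2:5][C@H:7]2COC[C@@H:4]2[CH:2]=[CH:1]1`. As drawn, from left to right, this step is an intramolecular Diels-Alder reaction.

The open chain holds two separate parts. C8 bears the fluorine and is double-bonded to C1; C1 is joined by a single bond to C2, and C2 is double-bonded to C4. These four carbons are the diene. C7 is double-bonded to the terminal carbon C5, and this pair is the alkene. A methylene group, the oxygen and a second methylene group link C4 to C7, and this link is drawn alike on both sides of the reaction.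

Comparing the two sides shows what has to happen. Two bonds must form, C4-C7 and C8-C5. C2-C1 rises to a double bond. C4-C2 drops to a single bond, C1-C8 drops to a single bond, and C7-C5 drops to a single bond. The product as drawn holds a six-membered ring of carbon atoms fused to a five-membered ring, and the five-membered ring contains the oxygen. It has one remaining double bond, between C1 and C2, and three stereocentres, at C8, C7 and C4.

Energies and bond orders come next, and here unless something else is named, barriers are counted from the minimum at the reactant end of the path and given in electronic energy, in the gas phase, at B3LYP-D3(BJ)/def2-SVP. By bond order is meant the Wiberg bond order in the IAO basis, by charge the IAO charge. Along the path the bonds change in one stage.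

Where does the transition state lie on the path? The transition state is reached at 46% of the stretch of the path in which the bonds change. How far have the bond changes come there? Judged by how far the bond changes have come at the transition state, 34% on average (under 40% early, over 60% late), the transition state is early; the per cent of the stretch says where it lies on the way, which is another measure. At this saddle point the two rings meet at a reacting carbon-carbon bond, and the ring fusion is trans.

How high does the transition state stand? The calculation gives a barrier of 17.5 kcal/mol in electronic energy above the minimum at the reactant end of the path at B3LYP-D3(BJ)/def2-SVP in the gas phase. Right beside it stands a barrier of 22.1 kcal/mol in electronic energy above the minimum at the reactant end of the path at ωB97M-V/def2-TZVP//B3LYP-D3(BJ)/def2-SVP in the gas phase.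

The atoms to watch along the path are C4 and C7 on one side, and C8 and C5 on the other. 50% into the stretch of the path in which the bonds change, the electronic energy at B3LYP-D3(BJ)/def2-SVP in the gas phase stands at 17.2 kcal/mol above the minimum at the reactant end of the path; C4-C7 is 2.15 Å long (bond order 0.40), C8-C5 is 2.25 Å long (0.40). The same two bonds, C4-C7 and C8-C5, are the ones to read again at the next point. 96% into that stretch the energy stands at -22.5 kcal/mol; C4-C7 is 1.63 Å long (bond order 0.92), C8-C5 is 1.72 Å long (0.92). The path goes on beyond the point at 96% of that stretch: the energy there is still 16.0 kcal/mol above the minimum at the product end of the path. The step comes out with a -38.5 kcal/mol reaction energy in electronic energy between the minima at the two ends of the path at B3LYP-D3(BJ)/def2-SVP in the gas phase.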